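Notes to self on a one-step rearrangement, forecast set beside calculation. What the forecaster could see: the two drawn structures, the list of changing bonds, the method and the medium. What it could not see: any energy, any distance, any bond order.

The reactant is `[CH2-][N:5](C=[C:3]=[NH2+])[C:1](C)(C)O` and the product is `C=[N:5]/C=[C:3](/N)[C:1](C)(C)O`. N5 carries three carbon substituents in the reactant: a methylene carbon drawn with a negative charge, a vinyl carbon, and C1. C1 bears two methyl groups and a hydroxyl group. The vinyl carbon is double-bonded to C3, and C3 is double-bonded to a terminal nitrogen drawn with a positive charge. Two bonds break or form: C1-N5 breaks and C1-C3 forms, while the bond from the methylene carbon to N5 rises to a double bond and the double bond from C3 to the terminal nitrogen drops to a single bond. C1, N5, the vinyl carbon and C3 make up a ring of four atoms at the saddle point. The product is drawn without formal charges.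

Now the reasoning from the structures alone. The forecaster reasoned that the carbanion pair would fold into a new double bond to N5 as C1 departs. It thought that the bond from C1 to N5 should be weak, since the migrating carbon is tertiary and carries oxygen. The forecaster argued that the methyl groups and the oxygen lone pairs would steady positive character on C1. The product was expected to be neutral and conjugated, so the step should be strongly downhill. From that the forecaster inferred an early transition state, in which the breaking bond would be only slightly stretched and the forming bond would still be long. The forecaster judged that the four-atom ring would keep both partial bonds fairly short, and that closing it would add some cost. Weighing driving force against that cost, it expected a barrier that stays small but does not vanish.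

Geometry next. The saddle point shows 2.70 Å for C1-C3 and 2.43 Å for C1-N5 at the transition state. For the electronic picture, by bond order is meant the Wiberg bond order in the IAO basis, by charge the IAO charge, at B3LYP-D3(BJ)/def2-SVP on the data set's geometries. On how far each bond has changed: C1-C3 has made 26% of its change in bond order at the transition state, and C1-N5 has made 78% of its change in bond order. On the pair as a whole: the two forming and breaking bonds have made 52% of their change in bond order on average. The calculation puts 0.35 e on C1, beside -0.16 e on N5 and -0.17 e on C3.

Then the energies. A note on convention: energies are given in electronic energy at B3LYP-D3/TZVP in the gas phase, unless something else is named, and a barrier is counted from the reactant as the data set optimised it on its own. The RGD1 data set gives the energies, at B3LYP-D3/TZVP; ours, on the set's geometries, are the bond orders and charges, at B3LYP-D3(BJ)/def2-SVP; the set assigned the saddle point to this reaction with a trained classifier, and it reports no path followed from it at a DFT level. For the forward direction the calculation gives a barrier of 41.2 kcal/mol in electronic energy at B3LYP-D3/TZVP in the gas phase (above the reactant as the data set optimised it on its own). Between the two sides it gives a reaction energy in electronic energy at B3LYP-D3/TZVP in the gas phase (between the molecules of the two sides, each as the data set optimised it on its own) that comes to -45.4 kcal/mol. For the way back there is a reverse barrier in electronic energy at B3LYP-D3/TZVP in the gas phase (above the product as the data set optimised it on its own) that comes to 86.6 kcal/mol.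

Item by item, then. On the forming bond: the blind forecast of 2.25 Å for C1-C3 at the transition state was 0.45 Å too short. On the breaking bond: the forecast of 1.90 Å for C1-N5 was 0.53 Å too short. On the position of the saddle point: the blind forecast that the transition state would be early does not hold: the saddle point is central. On the height: the blind forecast of 18.0 kcal/mol for the barrier in electronic energy at B3LYP-D3/TZVP in the gas phase (above the reactant as the data set optimised it on its own) was 23.2 kcal/mol too low.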